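`F[C:8]F.C[C:1](C)=[CH:5]c1ccoc1>>C[C:1]1(C)[C:8](F)(F)[C@H:5]1c1ccoc1`

`F[C:8]F.C[C:1](C)=[CH:5]C1OCCO1>>C[C:1]1(C)[C:8](F)(F)[C@@H:5]1C1OCCO1`

Taken from left to right as drawn, each of the two reactions is an addition of a singlet carbene to an alkene (cyclopropanation).

Both members share one partner on the left-hand side, a carbene whose carbon, C8, bears two fluorine atoms. Both also share the alkene frame: C1 carries two methyl groups and is double-bonded to C5, which carries one hydrogen and the group that varies. In the 3-furyl member that group is the 3-furyl ring, and in the 1,3-dioxolan-2-yl member it is the 1,3-dioxolan-2-yl ring. On the right-hand side of each reaction stands a single molecule, which contains a three-membered ring made of carbon alone. Its ring atoms are C1, C5 and C8. The right-hand side has two bonds that the left-hand side lacks, C8-C1 and C8-C5, and C1-C5 drops to a single bond. No bond is gone as drawn. The varied group is the one difference between the members. It is bonded directly to C5, an atom whose bonds change, on both sides of each reaction. In the 3-furyl member C5 is attached to a ring carbon flanked by two ring carbons; in the 1,3-dioxolan-2-yl member it is attached to the ring carbon flanked by the two ring oxygens.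

A reaction energy is, for both members, the difference between the separate, relaxed molecules of the two sides, left-hand side subtracted from right-hand side; lower means further towards the negative; at 1.0 kcal/mol or less apart, two reaction energies are too close to call; only the kind of energy changes; level and medium stay B3LYP-D3(BJ)/def2-SVP and the gas phase; the same structures, optimised at B3LYP-D3(BJ)/def2-SVP, are used for both kinds of energy, and the harmonic frequencies come from that level; the conditions behind a free energy are an ideal gas at 1 atm for each molecule, and 298.15 K; two molecules end as one in both reactions: translation and rotation are given up for vibration, a loss of entropy that the free energy counts and the electronic energy does not.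

For the reaction energy in electronic energy the calculation returns -54.0 kcal/mol for the 3-furyl member and -57.4 kcal/mol for the 1,3-dioxolan-2-yl member, so that the 1,3-dioxolan-2-yl member lies 3.4 kcal/mol lower.

The reaction energies in free energy are -37.2 kcal/mol (the 3-furyl member) and -39.4 kcal/mol (the 1,3-dioxolan-2-yl member), so that the 1,3-dioxolan-2-yl member lies 2.2 kcal/mol lower.

The difference, the 1,3-dioxolan-2-yl member's reaction energy less the 3-furyl member's, is what a formal exchange would cost or give: the 1,3-dioxolan-2-yl member's reaction forwards together with the 3-furyl member's backwards.

On going from electronic energy to free energy the reaction energy of the 3-furyl member shifts by +16.8 kcal/mol, the one of the 1,3-dioxolan-2-yl member by +18.0 kcal/mol; with its sign, the difference is -3.4 kcal/mol before and -2.2 kcal/mol after the change, 1.2 kcal/mol apart.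

In this class, where 108 pairs of 79 reactions are counted, one reaction energy shifts by 16.6 kcal/mol and a pair's difference by 0.3 kcal/mol (median sizes); in eight pairs out of ten the difference changes by 0.6 kcal/mol at most; 67 pairs can be ranked in electronic energy, and in free energy the ranking is unchanged in 61, reversed in none and lost, as too close, in 6; this pair is one of the pairs counted for the class.

On a further pair from this class, no correction is applied: the difference in electronic energy is taken over in free energy, and eight times out of ten that misses by 0.6 kcal/mol or less; of the 67 ranked pairs the ranking survives in 61; for a single reaction energy the median shift is 16.6 kcal/mol: at least twice a difference's 0.3 kcal/mol; what is measured is the change of the kind of energy, not the error of the harmonic treatment.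

Held against that rule, this pair's difference changes by 1.2 kcal/mol, outside the rule's 0.6 kcal/mol; the 1,3-dioxolan-2-yl member stays the lower member, in electronic energy and in free energy.

How often such an estimate holds was counted on some computed cases of the class; for further cases it may hold less often.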